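`C[N:5]=[C:3]=Nc1ccccc1Cl.C[C:6](=[O:8])[OH:4]`

Take the bonds N5-H4, C3-O8 and O4-H4: what becomes of each of them you can read from the reaction as drawn, `C[N:5]=[C:3]=Nc1ccccc1Cl.C[C:6](=[O:8])[OH:4]>>C[NH:5]/[C:3](=N/c1ccccc1Cl)[O:8][C:6](C)=[O:4]`. The step drawn here, read from left to right, is an addition of a carboxylic acid to a carbodiimide over a ring of six, giving the O-acylisourea. What are the two molecules? On the left you have the carbodiimide, in which C3 is double-bonded to N5 and to an unlabelled nitrogen. N5 carries a methyl group. The unlabelled nitrogen carries a chlorophenyl group, with the chlorine on the ring carbon next to the one bonded to that nitrogen. The other molecule is acetic acid: C6 bears a methyl group, a double bond to O8 and a single bond to O4, and O4 bears H4. What has to happen to the hydrogen? H4 passes from O4 to N5: O4-H4 breaks and N5-H4 forms. What joins the two molecules? C3-O8 forms, a new bond from the carbodiimide carbon to the oxygen that was double-bonded to C6. Now look at the bonds that stay in place but change their drawn order. N5-C3 drops to a single bond. O8-C6 drops to a single bond, and C6-O4 rises to a double bond. Where do you end up? In the product, C3 is bonded to three atoms: N5, O8 and the unlabelled nitrogen, the last by a double bond. O8 bridges C3 and C6. No structure was relaxed in a solvent model: each such model acts on the gas-phase geometries as they are; all barriers rest on electronic energies from B3LYP-D3(BJ)/def2-SVP; every barrier is taken from the separated molecules. This step has a barrier of 3.2 kcal/mol in the gas phase and one of 7.3 kcal/mol in a conductor-like polarizable continuum model of acetonitrile; the shift with the change of medium is +4.1 kcal/mol. Across the 31 steps counted in this class, the barrier shifts by a median of +4.1 kcal/mol, in eight of ten steps by +2.8 kcal/mol to +4.7 kcal/mol; this step is one of the counted; it lies within that span. As for a further step of this class, to get the barrier in the conductor-like model of acetonitrile, add 4.1 kcal/mol to the one in the gas phase; the margin that goes with the estimate is 1.3 kcal/mol, the farthest that the span runs from its median; the margin tells how well the one medium's barrier can stand in for the other's, nothing on the continuum model's accuracy. Put to this step, the rule gives 3.2 kcal/mol plus 4.1 kcal/mol, or 7.3 kcal/mol: to the tenth the barrier computed in the conductor-like model of acetonitrile; had nothing been added, 4.1 kcal/mol would lie between the two. With the geometries unchanged, a better level, ωB97M-V/def2-TZVP, gives this step a gas-phase barrier of 9.6 kcal/mol.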